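`COc1cccc(-c2ccc[n:4][c:9]2[N:3]=[N+:2]=[N-:8])c1>>COc1cccc(-c2ccc[n:4]3[c:9]2[n:3][n:2][n:8]3)c1`

`C[Si](C)(C)Cc1ccc[n:4][c:9]1[N:3]=[N+:2]=[N-:8]>>C[Si](C)(C)Cc1ccc[n:4]2[c:9]1[n:3][n:2][n:8]2`

Taken from left to right as drawn, the one reaction is an azide-tetrazole ring closure and so is the other.

One group is swapped between the two structures: a 3-methoxyphenyl ring in the 3-methoxyphenyl member, a (trimethylsilyl)methyl group in the (trimethylsilyl)methyl member. On the left-hand side of each reaction stands a pyridine with an open azide chain on C9, the ring carbon bonded to the ring nitrogen N4. The chain runs from C9 through N3 and N2 to N8, with a formal plus charge on N2 and a formal minus charge on N8. On the right-hand side stands one neutral fused bicycle: the six-membered ring shares its N4-C9 edge with a five-membered ring of N4, C9, N3, N2 and N8. For both members the new bond is N4-N8, and it closes that ring. C9-N3 gains double-bond character. No bond is drawn as broken, and the two formal charges are gone.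

The swapped group stands on none of the atoms named so far. In both members and on both sides it hangs on the ring carbon bonded to C9, the neighbour of C9 other than N4 and N3. That carbon lies one bond from C9 and two bonds from N3 and from N4. The 3-methoxyphenyl group is joined there by a carbon of its own ring, and its methoxy group stands two ring bonds from that carbon. The (trimethylsilyl)methyl group is joined there by its methylene carbon, and the silicon bonded to that carbon carries three methyl groups.

Lower means more negative or less positive, and a lower member is named only where the two differ by more than 1.0 kcal/mol; the structures of reactants and products were optimised once, in the gas phase, and both media use them; either member's reaction energy is a difference between the reactant and the product, each at its lowest located minimum: right-hand side less left-hand side; what is compared throughout is the electronic reaction energy at B3LYP-D3(BJ)/def2-SVP.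

In the gas phase the 3-methoxyphenyl member shows a reaction energy of -2.4 kcal/mol, the (trimethylsilyl)methyl member one of -0.9 kcal/mol; the two differ by 1.5 kcal/mol, with the 3-methoxyphenyl member the lower.

In a conductor-like polarizable continuum model of acetonitrile, -6.5 kcal/mol is computed as the reaction energy of the 3-methoxyphenyl member, -6.2 kcal/mol as that of the (trimethylsilyl)methyl member; with a difference of 0.3 kcal/mol no lower member is named.

The (trimethylsilyl)methyl member's reaction energy less the 3-methoxyphenyl member's equals the energy of an exchange on paper, in which the (trimethylsilyl)methyl member's reaction runs forwards and the 3-methoxyphenyl member's backwards.

The step from the gas phase to the conductor-like model of acetonitrile changes the reaction energy of the 3-methoxyphenyl member by -4.1 kcal/mol and that of the (trimethylsilyl)methyl member by -5.3 kcal/mol: the difference goes from +1.5 kcal/mol to +0.3 kcal/mol, a change of 1.2 kcal/mol.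

The count for this class covers 217 pairs built from 176 reactions: 0.4 kcal/mol is the median size of a difference's change, 5.8 kcal/mol that of a reaction energy's shift; in eight pairs out of ten the change is 0.7 kcal/mol or less; a lower member can be named in the gas phase in 57 pairs: in the conductor-like model of acetonitrile the same member is lower in 43, the other in none, and the call is too close in 14; this pair is part of that count.

For one more pair from the class, the difference in the gas phase serves as the estimate in the conductor-like model of acetonitrile, to within 0.7 kcal/mol eight times out of ten; the ranking is kept in 43 of 57 ranked pairs; the 0.4 kcal/mol of a difference compares with 5.8 kcal/mol for a reaction energy on its own: at least double; agreement between the two settings is counted; the accuracy of the continuum model is a separate matter.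

This pair: a change of 1.2 kcal/mol in the difference, outside the 0.7 kcal/mol that covers eight pairs in ten; the 3-methoxyphenyl member lies lower in the gas phase, while in the conductor-like model of acetonitrile no lower member can be named.

How often such an estimate holds was counted on some computed cases of the class; for further cases it may hold less often.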